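Methyl groups and a furan ring sit on or next to the reacting atoms of `C[C:2]([CH3:1])=[C:5](C)/[CH:3]=[N:8]/c1ccco1>>C[C:2](=[CH2:1])/[C:5](C)=[CH:3]\[NH:8]c1ccco1`: C2 bears two methyl groups, one of them C1, C5 bears one methyl group, and N8 bears the furan ring through the ring carbon next to the ring oxygen. As drawn, from left to right, this step is a [1,5] sigmatropic shift of hydrogen from a methyl group, cis to the imine carbon and facing the lone pair of nitrogen, to the nitrogen of a 1-azadiene, giving a dienamine. The reactant joins a tetrasubstituted carbon-carbon double bond, C2-C5, through C5-C3 to the carbon-nitrogen double bond C3-N8, and C3 carries a single hydrogen. The atoms C1, C2, C5, C3 and N8 make up an open chain, with H1 on C1 at one end and N8 at the other. H1-C1 breaks and H1-N8 forms. C1-C2 rises to a double bond, C2-C5 drops to a single bond, C5-C3 rises to a double bond and C3-N8 drops to a single bond. In the product C1 is a methylene end, N8 is an amine nitrogen bearing the former H1 and the furan ring, and C3 bears N8 cis to C2 across the new double bond. Electronic energies in the gas phase, barriers from the reactant at its lowest located minimum; both levels on geometries from B3LYP-D3(BJ)/def2-SVP. This step's barrier is 29.5 kcal/mol at B3LYP-D3(BJ)/def2-SVP and 31.5 kcal/mol at B3LYP-D3(BJ)/def2-TZVP: it moves by +2.0 kcal/mol. In its class 193 steps are computed alike, median move +1.8 kcal/mol; between +1.5 kcal/mol and +2.7 kcal/mol fall eight of ten moves: this step lies inside that span. For a next step of this class computed alike: add the class's median to the barrier at B3LYP-D3(BJ)/def2-SVP and allow for 0.9 kcal/mol: in eight of ten or more of these steps the sum lay that near the barrier at B3LYP-D3(BJ)/def2-TZVP. With nothing added this step's barriers at B3LYP-D3(BJ)/def2-SVP and at B3LYP-D3(BJ)/def2-TZVP lie 2.0 kcal/mol apart; the sum with the median is 31.3 kcal/mol, 0.2 kcal/mol the distance left: within the allowance. This step belongs to the 193 steps counted.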